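The question is how high the barrier of the step `O=c1c(/[CH:3]=[N:5]/c2ccc(F)cc2)coc2ccc(F)cc12.C/[CH:4]=[CH:9]/[N:8]1CCC[C@H]1[C:7](=O)[OH:1]>>C[C@H:4]([C@H:3](c1coc2ccc(F)cc2c1=O)[NH:5]c1ccc(F)cc1)/[CH:9]=[N+:8]1/CCC[C@H]1[C:7](=O)[O-:1]` lies, in which kind of energy, and counted from what. OrbMol v2, a neural network potential, gave the numbers.

In the first reactant C3 carries one hydrogen and a ring carbon next to the ring ketone, and C3 is double-bonded to N5, which bears a para-fluorophenyl group. In the second reactant C4 carries a methyl group and is double-bonded to C9, which sits on N8. N8 belongs to a saturated ring, and the ring carbon next to N8 bears the carboxylic acid group with C7, O1 and H1.

In kind, the step is an addition of a proline enamine to an imine.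

As drawn, C3-C4 forms, N5-H1 forms and H1-O1 breaks. C9-C4 drops to a single bond, N8-C9 rises to a double bond and C3-N5 drops to a single bond. The product carries a formal positive charge on N8 and a formal negative charge on O1.

From the structures one would expect C3 to be a good target for C4, with the ring ketone drawing electron density away from it. The forecaster reasoned that the acid would deliver its proton to N5 as charge built there, so that no free anion would have to form. It expected attraction between the two large partners to offset much of the cost of reorganising the bonds. The forecaster reasoned that turning two pi bonds into a carbon-carbon sigma bond should release energy, and that the new N5-H1 bond should add to it. It also thought that the zwitterionic product would be poorly stabilised without solvent, and that the conjugation of imine and enamine would be lost. The forecaster concluded that the balance would still favour the product.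

To put numbers on this, read electronic energy, gas phase, counted from the separated molecules, save where noted.

The step has a barrier of 1.4 kcal/mol, in electronic energy, above the separated molecules. Only one starting conformer was followed. The blind forecast of 4.0 kcal/mol for the barrier in electronic energy above the separated molecules proved 2.6 kcal/mol too high. A fit to DFT on like steps has the saddle point lowered by three tenths of a kcal/mol.

Next comes the kind of energy. The treatment of low modes after Grimme gives each vibration an entropy between that of a harmonic oscillator and that of a free rotor, closer to the rotor the softer the vibration, and it keeps zero-point energy and enthalpy harmonic. With that treatment the step has a barrier of 19.3 kcal/mol, in free energy (Grimme, 1 atm), above the separated molecules. Free energy (low modes after Grimme, 1 atm) in place of electronic energy raises the barrier, counted from the separated molecules, by 17.9 kcal/mol. The standard state is the last term here, and it gives a barrier of 17.4 kcal/mol, in free energy (Grimme, 1 M), above the separated molecules.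

The second question is where the count begins. Counted from the complex of the two partners the barrier in electronic energy is 15.3 kcal/mol higher than counted from the separated molecules. On this count the step has a barrier of 16.7 kcal/mol, in electronic energy, above the complex of the two partners. The same count gives a barrier of 18.6 kcal/mol, in free energy (Grimme, 1 atm), above the complex of the two partners.

What remains is where the step leads. The step has a -14.7 kcal/mol reaction energy, in electronic energy, between the separate, relaxed molecules of the two sides. The blind forecast of -10.0 kcal/mol for the reaction energy in electronic energy between the separate, relaxed molecules of the two sides proved 4.7 kcal/mol too high. It also has a 0.6 kcal/mol reaction energy, in electronic energy, between the minima at the two ends of the path. The potential's model is ωB97M-V/def2-TZVPD.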